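Two new bonds have to be made across `N[C:9](C/[CH:2]=[CH:6]\N)=[O:4]>>N[C@@:9]12C[C@@H:2]1[C@H:6](N)[O:4]2`: C9-C2 and C6-O4 form, and C6-C2 and C9-O4 each drop to a single bond. A carbon-carbon bond forms, a carbon-oxygen bond forms, a carbon-carbon double bond becomes a single bond and a carbon-oxygen double bond becomes a single bond: this pattern the step shares with the other members of its class, steps that start from one molecule, all from a public data set, all recomputed alike. Membership goes by the changing bonds and by which of them share an atom, not by what else the molecule bears; the largest member has 9 non-hydrogen atoms. The reactant is one open chain that holds an amide and an enamine. C9 is the amide carbon: it bears an amino group and, by its double bond, O4. A methylene carbon joins C9 to C2. C2 carries one hydrogen and the double bond to C6, and C6 carries one hydrogen and another amino group. As drawn, that amino group and the methylene carbon stand cis across the double bond. The product is a bicycle with two new rings sharing C9-C2: a three-membered carbon ring of C9, C2 and the methylene carbon, and a four-membered ring of C9, C2, C6 and O4. O4 is now an ether oxygen between C9 and C6. C9 and C6 each now bear an amino group, O4 and C2; beside these, C9 has the methylene carbon and C6 one hydrogen. C2 now bears C9, C6, the methylene carbon and its hydrogen. Geometries from B3LYP-D3(BJ)/def2-SVP; on them electronic energies in the gas phase, barriers from the minimum at the reactant end of the path. 72.8 kcal/mol at B3LYP-D3(BJ)/def2-SVP, 70.9 kcal/mol at ωB97M-V/def2-TZVP: this step's barrier moves by -1.9 kcal/mol between the two. Of its class 118 steps are computed alike: for them that move has a median of -2.7 kcal/mol, and eight of ten lie between -4.7 kcal/mol and -1.2 kcal/mol: this step lies inside that span. For a next step of this class computed alike, add the class's median to its barrier at B3LYP-D3(BJ)/def2-SVP and allow 2.0 kcal/mol either way for the barrier at ωB97M-V/def2-TZVP: in the class itself that held for eight of ten or more of the steps. This step's own barriers, 72.8 kcal/mol at B3LYP-D3(BJ)/def2-SVP and 70.9 kcal/mol at ωB97M-V/def2-TZVP, differ by 1.9 kcal/mol; the class's median added gives a sum of 70.1 kcal/mol, 0.8 kcal/mol away: within the allowance. This step is itself among the 118 steps counted.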